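Put yourself in the seat of somebody who has only the two drawings. On seeing them, the forecaster thought of a cycloaddition across the two ends of a diene. The forecaster reasoned that a nitroso group should be a strongly electrophilic and reactive partner. It reasoned that the climb should therefore be an easy one for a cycloaddition, even with the entropic cost of bringing two molecules together counted in. The cyclopropyl group was thought to push electron density into the diene, and the forecaster expected that to ease the climb a little further.

What about the two new bonds? The forecaster argued that nitrogen should be the more electrophilic atom of the nitroso group. It expected the bond to nitrogen to be the shorter of the two at the saddle point. The bond to oxygen should trail, in the forecaster's view, because repulsion between the oxygen lone pairs and the diene would keep that end back. The forecaster assumed a strongly exothermic reaction and expected both forming bonds to be long against their final lengths. It concluded that the transition state would lie early.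

Now let us name things properly before you meet any numbers. You need to know who is who: partner A is `[CH2:8]=[CH:3][C:1](=[CH2:9])C1CC1`, which bears C1, C3, C8 and C9, and partner B is `C[N:6]=[O:5]`, which bears O5 and N6. Read the drawings with me. C8-N6 forms and C9-O5 forms, and the result is a six-membered ring that contains both heteroatoms, `C[N:6]1[CH2:8][CH:3]=[C:1](C2CC2)[CH2:9][O:5]1`. Within the carbon chain C8-C3 drops to a single bond, C1-C9 drops to a single bond, and C3-C1 rises to a double bond; in the nitroso group N6-O5 drops to a single bond. The cyclopropyl ring sits on C1 and is carried through unchanged.

Where does the nitrogen end stand at the saddle point? The optimised structure has C8-N6 measuring 1.94 Å at the transition state. The forecast of 2.10 Å for C8-N6 came out 0.16 Å too long. And the oxygen end? There you find C9-O5 measuring 2.56 Å. On that distance, the forecast of 2.35 Å for C9-O5 came out 0.21 Å too short.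

Lengths are one way to look at it; bond orders are another. A word on definitions: by bond order is meant the Wiberg bond order in the IAO basis, by charge the IAO charge, at B3LYP-D3(BJ)/def2-SVP. Counted that way, C8-N6 has covered 44% of the way to its product bond order at the transition state, while C9-O5 has covered 16% of the way to its product bond order. If you ask for a single figure, on average the two forming bonds stand at 30% of their change in bond order. As for the position of the saddle point on the path, the blind forecast that the transition state would be early holds: the transition state is early.

How is the motion shared out at the top? The saddle point has a single imaginary frequency of 367i cm-1, and of the stretching of the two forming bonds in the imaginary mode, C8-N6 makes up 96%. On the course of the path as a whole, the path runs in two stages through a single transition state, with no minimum between them.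

That leaves the height of the climb, and you need a convention for it: the level is ωB97M-V/def2-TZVP//B3LYP-D3(BJ)/def2-SVP in the gas phase and the energies are given in free energy (low modes after Grimme, 1 M), unless something else is named; a barrier is counted from the separated molecules. You will want to see how the figure depends on the method, and here the barrier in free energy (low modes after Grimme, 1 M) above the separated molecules in the gas phase, always with the saddle point and the minima on both sides as optimised at B3LYP-D3(BJ)/def2-SVP, comes to 18.1 kcal/mol at B3LYP-D3(BJ)/def2-SVP, 17.9 kcal/mol at B3LYP-D3(BJ)/6-31G(d), 25.0 kcal/mol at M06-2X/6-311+G(d,p), 23.4 kcal/mol at ωB97X-D/def2-SVP and 27.5 kcal/mol at ωB97M-V/def2-TZVP. The value to keep in your notes is the one that closes that series. The blind forecast of 23.0 kcal/mol for the barrier in free energy (low modes after Grimme, 1 M) above the separated molecules at ωB97M-V/def2-TZVP//B3LYP-D3(BJ)/def2-SVP in the gas phase came out 4.5 kcal/mol too low.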